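`C1CC1[C:2]#[N+:8][O-:5].C[C:6]#[CH:4]>>C[c:6]1[c:2](C2CC2)[n:8][o:5][cH:4]1`

`C1CC1[C:2]#[N+:8][O-:5].CO[C:6]#[CH:4]>>CO[c:6]1[c:2](C2CC2)[n:8][o:5][cH:4]1`

Each of the two reactions drawn here, read from left to right, is a 1,3-dipolar cycloaddition of a nitrile oxide to an alkyne.

The single change between the two reactions is the group on C6: the methyl member carries a methyl group there, the methoxy member a methoxy group, bound to C6 through its oxygen atom. All other atoms are common to both members. One reactant in each is cyclopropanecarbonitrile oxide, in which C2 bears the cyclopropyl ring and is triply bonded to N8, with a formal positive charge on N8 and a formal negative charge on O5. The other reactant is a terminal alkyne, propyne in the methyl member and methoxyacetylene in the methoxy member, with the triple bond C6-C4 and a hydrogen atom on C4. Two new bonds form, C2-C6 and O5-C4, and no bond breaks. C2-N8 and C6-C4, drawn triple in the reactants, stand in the product as ring bonds, and the formal charges are gone. The varied group stands directly on a reacting atom: C6 is one end of the new bond C2-C6 and is bonded to C4, one end of the new bond O5-C4. Each product is a neutral isoxazole, a five-membered ring of C2, N8, O5, C4 and C6.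

Either member's barrier starts from the separated molecules; a gap is called only where it is larger than 1.0 kcal/mol; no structure is optimised anew for the other kind of energy: geometries and harmonic frequencies are those of B3LYP-D3(BJ)/def2-SVP; the level and the medium stay the same throughout: B3LYP-D3(BJ)/def2-SVP, in the gas phase; a zero-point-corrected energy holds the electronic energy and the zero-point energy of the harmonic vibrations. For the methyl member the barrier in electronic energy is 12.3 kcal/mol, for the methoxy member it is 10.8 kcal/mol: the two lie 1.5 kcal/mol apart, and the methoxy member has the lower barrier. In the zero-point-corrected energy, the methyl member has a barrier of 13.3 kcal/mol and the methoxy member one of 11.3 kcal/mol; the gap is 2.0 kcal/mol, and the lower barrier is the methoxy member's. The change from electronic energy to the zero-point-corrected energy moves the methyl member's barrier by +1.0 kcal/mol and the methoxy member's by +0.5 kcal/mol; the gap, the methoxy member's barrier less the methyl member's, goes from -1.5 kcal/mol to -2.0 kcal/mol: a move of 0.5 kcal/mol. For the 182 pairs counted in this class, which 139 reactions make up, 0.6 kcal/mol is the median size of a barrier's move and 0.1 kcal/mol that of a gap's; eight of ten gaps move by 0.3 kcal/mol or less; the order that is called in electronic energy, in 99 pairs, stands in the zero-point-corrected energy in 97, is turned round in none and is too close to call in 2; the count takes in this pair too. When a further pair of the class is taken up, carry the gap over from electronic energy to the zero-point-corrected energy unchanged and allow 0.3 kcal/mol, which covers eight cases of ten; the barriers themselves move at least twice as far: 0.6 kcal/mol in the median against 0.1 kcal/mol; these numbers leave aside how near the harmonic treatment comes to the truth. This pair's own move of the gap, 0.5 kcal/mol, lies beyond the 0.3 kcal/mol that covers eight cases of ten; the methoxy member has the lower barrier in electronic energy and in the zero-point-corrected energy alike: the order holds.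

How often such an estimate holds was counted on some computed cases of the class; for further cases it may hold less often.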